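Which bonds change in the reaction `C/[N:8]=[N+:6](\C)[N-:3]C(=O)C(F)(F)F.CC(C)[C:7]#[CH:9]>>CC(C)[C:7]1=[CH:9][N:8](C)[N:6](C)[N:3]1C(=O)C(F)(F)F`, and how high is its barrier? The azimine is a chain of three nitrogen atoms, N8, N6 and N3. N8, at one end of the chain, bears a methyl group and is joined to N6 by a double bond. N6, the middle atom, bears a second methyl group and a formal positive charge. N3, at the other end, bears a formal negative charge and a trifluoroacetyl group, attached through its carbonyl carbon, and that carbonyl carbon in turn bears the trifluoromethyl group. The alkyne is terminal: C9 bears a hydrogen, C7 bears an isopropyl group, and a triple bond joins C7 to C9. The step drawn here, read from left to right, is a 1,3-dipolar cycloaddition of an azimine to an alkyne.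

The two ends of the azimine chain, N8 and N3, are the atoms that meet the alkyne, and each end takes one alkyne carbon. N8 pairs with C9, the carbon that bears the hydrogen. N3 pairs with C7, the carbon that bears the isopropyl group. Two bonds form, N8-C9 and N3-C7. N8-N6 drops to a single bond. C9-C7 drops to a double bond. N6-N3 is drawn as a single bond on both sides of the arrow. The product holds a new ring of three nitrogen atoms and two carbon atoms, neutral at every atom as drawn, and each reacting atom keeps the group it bore.

Both barriers count from the separated molecules, at B3LYP-D3(BJ)/def2-SVP, with geometries and harmonic frequencies of that level, as ideal gases at 298.15 K and 1 atm each; in this class two molecules meet at the saddle point. Added here are the changes in zero-point energy and thermal enthalpy and the entropy term, which is minus the temperature times the change in entropy. 4.4 kcal/mol in electronic energy, 19.1 kcal/mol in free energy: a correction of +14.7 kcal/mol. The entropy term alone comes to +14.3 kcal/mol: at the saddle point two molecules move as one unit, and free motion has turned into vibration. 338 reactions counted for the class: a median correction of +13.7 kcal/mol, four in five between +12.1 kcal/mol and +14.7 kcal/mol; here it lies at the upper end of that range. For a further reaction of the class: its electronic barrier plus 13.7 kcal/mol, margin 1.6 kcal/mol: enough in at least four of five counted reactions. For this reaction the sum is 18.1 kcal/mol, the computed barrier 19.1 kcal/mol: a gap of 1.0 kcal/mol, inside the margin.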